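`NC(=O)/[CH:9]=[CH:4]/[C:6](=[O:3])[NH2:7]`

Question: in a series where an amino group moves from the carbonyl carbon of an unsaturated amide to the far alkene carbon, which group on C9 goes with which barrier, and what other quantity goes along with it?

Read the structures as drawn. Each reactant is a primary amide whose carbonyl carbon C6 bears O3 and N7 and is joined to the alkene carbon C4. C4 is doubly bonded to C9, and C9 carries one hydrogen and the group that varies. In the carbamoyl member the whole change is `NC(=O)/[CH:9]=[CH:4]/[C:6](=[O:3])[NH2:7]>>NC(=O)[CH:9]([CH:4]=[C:6]=[O:3])[NH2:7]`. N7-C9 forms and C6-N7 breaks. C9-C4 drops to a single bond, and C6-C4 rises to a double bond, so the product holds a ketene unit made of C4, C6 and O3. The atoms N7, C6, C4 and C9 make up a four-membered ring at the transition state, and O3 stands outside that ring.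

What differs sits directly on C9, the carbon that takes up the nitrogen. The reactants are `NC(=O)/[CH:9]=[CH:4]/[C:6]([NH2:7])=[O:3]` for carbamoyl, `C#C/[CH:9]=[CH:4]/[C:6]([NH2:7])=[O:3]` for ethynyl, `C=C(O)/[CH:9]=[CH:4]/[C:6]([NH2:7])=[O:3]` for 1-hydroxyvinyl and `C/[CH:9]=[CH:4]/[C:6]([NH2:7])=[O:3]` for methyl. Three of these groups attach to C9 through an unsaturated carbon: a carbonyl carbon, an alkyne carbon and an alkene carbon that also bears a hydroxyl group. The methyl group attaches through a saturated carbon.

From the structures alone, the forecaster reasoned that C9 would have to accept a nucleophilic nitrogen while sharing delocalised electron density with the bridged fragment. It reasoned that methyl could delocalise nothing, and the methyl member was expected to have the highest barrier. The three unsaturated groups were expected to conjugate with C9 and to bring the barrier below that of methyl. The forecaster judged carbamoyl the strongest acceptor, so that its member should come lowest. Ethynyl was thought to be a weaker acceptor that would still conjugate well, and it was expected next. The forecaster thought that 1-hydroxyvinyl would act as a donor toward C9, and its member was expected between ethynyl and methyl.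

Now the energies, for which the level is ωB97M-V/def2-TZVP//B3LYP-D3(BJ)/def2-SVP in the gas phase and the energies are given in electronic energy, unless something else is named; a barrier is counted from the minimum at the reactant end of the path. On the ranking of the four groups, the blind forecast that the barriers would rise in the order the carbamoyl member, the ethynyl member, the 1-hydroxyvinyl member and the methyl member does not hold: in rising order of the barrier in electronic energy above the minimum at the reactant end of the path at ωB97M-V/def2-TZVP//B3LYP-D3(BJ)/def2-SVP in the gas phase: the 1-hydroxyvinyl member, 58.2 kcal/mol; the carbamoyl member, 60.5 kcal/mol, and the methyl member, 60.6 kcal/mol, about the same; the ethynyl member, 61.9 kcal/mol. The four values span a range of 3.7 kcal/mol between the lowest and the highest value of the barrier in electronic energy above the minimum at the reactant end of the path at ωB97M-V/def2-TZVP//B3LYP-D3(BJ)/def2-SVP in the gas phase in the series.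

How does the ring look at the saddle point? The carbamoyl structure has 1.94 Å for N7-C9 and 1.54 Å for C6-N7 at the transition state of the carbamoyl member, and the ethynyl structure has 1.90 Å for N7-C9 and 1.56 Å for C6-N7 at the transition state of the ethynyl member. For the other two members the optimised geometries show 1.92 Å for N7-C9 and 1.55 Å for C6-N7 at the transition state of the 1-hydroxyvinyl member and 1.94 Å for N7-C9 and 1.55 Å for C6-N7 at the transition state of the methyl member. As for where the saddle point lies on the path, the transition state is central in all four members.

How far has each bond of nitrogen changed there? For what comes next, by bond order is meant the Wiberg bond order in the IAO basis, at B3LYP-D3(BJ)/def2-SVP. In the ethynyl member N7-C9 stands at 55% of its change in bond order at the transition state of the ethynyl member, and C6-N7 stands at 32% of its change in bond order. In the 1-hydroxyvinyl member N7-C9 stands at 53% of its change in bond order at the transition state of the 1-hydroxyvinyl member, and C6-N7 stands at 31% of its change in bond order.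

The remaining quantity is the energy of the ketene product against its amide. The calculation finds a reaction energy of 21.1 kcal/mol in electronic energy between the minima at the two ends of the path at ωB97M-V/def2-TZVP//B3LYP-D3(BJ)/def2-SVP in the gas phase for the 1-hydroxyvinyl member. The carbamoyl case comes with a reaction energy of 20.1 kcal/mol in electronic energy between the minima at the two ends of the path at ωB97M-V/def2-TZVP//B3LYP-D3(BJ)/def2-SVP in the gas phase for the carbamoyl member. With methyl on C9 there is a reaction energy of 22.2 kcal/mol in electronic energy between the minima at the two ends of the path at ωB97M-V/def2-TZVP//B3LYP-D3(BJ)/def2-SVP in the gas phase for the methyl member. With ethynyl on C9 the computed value is a reaction energy of 24.2 kcal/mol in electronic energy between the minima at the two ends of the path at ωB97M-V/def2-TZVP//B3LYP-D3(BJ)/def2-SVP in the gas phase for the ethynyl member. Does the reaction energy go along with the barrier here? Among the four members, in every pair that differs in both, the lower barrier in electronic energy above the minimum at the reactant end of the path at ωB97M-V/def2-TZVP//B3LYP-D3(BJ)/def2-SVP in the gas phase goes with the lower reaction energy between the minima at the two ends of the path; in one further pair the barrier differs though the reaction energy does not.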